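What sits where on this ring? The drawing comes first: `FC(F)(F)[C:2]1=[CH:8][C@H:1]([SiH3:7])[CH:3]=[CH:6]1>>FC(F)(F)[C:2]1=[CH:6][C@@H:3]([SiH3:7])[CH:1]=[CH:8]1`. The ring holds five carbons. C1 carries the silyl group, with Si7 as its silicon, and one hydrogen. Its two ring neighbours are C3 and C8. The trifluoromethyl group stands on C2, which is bonded to C8 and C6. Counted through C8, that group's carbon C2 lies two bonds from C1. Counted through C6, C2 lies two bonds from C3. Compare the two sides of the drawing: Si7-C1 breaks and Si7-C3 forms. C1-C8 and C6-C2 each rise to a double bond, while C3-C6 and C2-C8 each drop to a single bond.

As drawn, from left to right, this step is a [1,5]-sigmatropic shift of a silyl group around a cyclopentadiene ring.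

From the structures alone, the forecaster reasoned that the two ends of the path would be equivalent by symmetry. It concluded that the transition state would have to sit exactly midway. It reasoned that Si7-C1 and Si7-C3 would change in lockstep. The forecaster thought that the long bonds of silicon would let it bind C1 and C3 at once. It pictured a single event with no intermediate along the way. From this it guessed a figure for the barrier.

An argument needs testing, and a test needs terms. For energies, what follows is electronic energy at B3LYP-D3(BJ)/def2-SVP in the gas phase wherever nothing else is named, with each barrier counted from the minimum at the reactant end of the path. For bonds, by bond order is meant the Wiberg bond order in the IAO basis.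

Where does Si7 stand near the start of the stretch, measured from C1 and from C3? At 2% of the stretch of the path in which the bonds change the electronic energy at B3LYP-D3(BJ)/def2-SVP in the gas phase is 2.2 kcal/mol above the minimum at the reactant end of the path, with Si7-C3 at 2.60 Å (bond order 0.07), Si7-C1 at 1.95 Å (0.76).

Where on the way from C1 to C3 does the saddle lie? The transition state comes at 50% of the stretch of the path in which the bonds change. The blind forecast that the transition state would be central holds: judged by how far the bond changes have come, the transition state is central.

How high is that saddle? The climb comes out as a barrier of 13.8 kcal/mol in electronic energy above the minimum at the reactant end of the path at B3LYP-D3(BJ)/def2-SVP in the gas phase. Beside it stands a barrier of 12.4 kcal/mol in electronic energy above the minimum at the reactant end of the path at ωB97M-V/def2-TZVP//B3LYP-D3(BJ)/def2-SVP in the gas phase. On the height: the blind forecast of 14.0 kcal/mol for the barrier in electronic energy above the minimum at the reactant end of the path at B3LYP-D3(BJ)/def2-SVP in the gas phase came out 0.2 kcal/mol too high, which counts as a hit.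

Where is Si7-C1 half changed, and where Si7-C3? Si7-C1 is half changed at 50% of the stretch of the path in which the bonds change, and Si7-C3 is half changed at 50% of that stretch. The blind forecast that the two bonds would change together along the path is left without a verdict here. As for the shape of the path, the forecast that the path would run in one stage holds: along the path the bonds change in one stage.

What remains of Si7-C1 on the other side of the saddle? At 99% of the stretch of the path in which the bonds change the electronic energy at B3LYP-D3(BJ)/def2-SVP in the gas phase is 2.6 kcal/mol above the minimum at the reactant end of the path, with Si7-C3 at 1.95 Å (bond order 0.76), Si7-C1 at 2.60 Å (0.07).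

The point at 99% of that stretch is not the path's end: its energy stands 2.6 kcal/mol above the minimum at the product end of the path. The calculation finds a 0.0 kcal/mol reaction energy in electronic energy between the minima at the two ends of the path at B3LYP-D3(BJ)/def2-SVP in the gas phase.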